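`C[CH:8]=[N+:1]=[N-:4].CS(=O)(=O)/[N:7]=[CH:6]/C`

Let us start at the board with five atoms, C8, N1, N4, N7 and C6, the ring in which the bonds change, and write out the reaction as drawn: `C[CH:8]=[N+:1]=[N-:4].CS(=O)(=O)/[N:7]=[CH:6]/C>>CS(=O)(=O)[N:7]1[N:4]=[N:1][C@H:8](C)[C@@H:6]1C`. Take the left side one molecule at a time. In the diazo compound, C8 carries a methyl group and a hydrogen and is bound to N1, which bears the formal positive charge, and N1 is bound to the end nitrogen N4, which bears the formal negative charge. In the imine, C6 carries a methyl group and a hydrogen and is double-bonded to N7, and N7 carries the methanesulfonyl group. Now look across the arrow. Two bonds form, C8-C6 and N4-N7, so the open chain of three atoms and the pair of atoms close into one ring. C8-N1 drops to a single bond. C6-N7 drops to a single bond.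

The step drawn here, read from left to right, is a 1,3-dipolar cycloaddition of a diazo compound to an imine.

Now let us put our questions on the board. How high is the barrier at this saddle point? Above which starting point do we count it? And how far does the number move when we keep the structures and change the method? We need one convention for the whole discussion: energies are given in electronic energy at ωB97M-V/def2-TZVP//B3LYP-D3(BJ)/def2-SVP in the gas phase, unless something else is named, and a barrier is counted from the separated molecules.

For this step the calculation gives a barrier of 5.2 kcal/mol in electronic energy above the separated molecules at ωB97M-V/def2-TZVP//B3LYP-D3(BJ)/def2-SVP in the gas phase. The two partners also form a complex, and that minimum is a starting point of its own. Beginning there, the calculation has a barrier of 10.7 kcal/mol in electronic energy above the complex of the two partners at ωB97M-V/def2-TZVP//B3LYP-D3(BJ)/def2-SVP in the gas phase.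

How far apart do the two zeros lie? Counted from the complex of the two partners the barrier in electronic energy at B3LYP-D3(BJ)/def2-SVP in the gas phase is 8.2 kcal/mol higher than counted from the separated molecules. One caution: in a basis of this size each partner borrows the other's basis functions once the two are close, which lowers the complex and the transition state by a few kcal/mol against the separated molecules (basis-set superposition).

Let us leave the zero now and turn to the method, with every structure held as it stands. What does each level give for the same saddle point and the same minima? Keeping the structures of the saddle point and of the minima on both sides as B3LYP-D3(BJ)/def2-SVP gave them, the barrier in electronic energy above the separated molecules in the gas phase is 2.8 kcal/mol at B3LYP-D3(BJ)/def2-SVP, 11.5 kcal/mol at B3LYP/6-31G(d), 5.1 kcal/mol at ωB97X-D/6-311+G(d,p), 4.5 kcal/mol at ωB97X-D/def2-SVP and 5.2 kcal/mol at ωB97M-V/def2-TZVP.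

We can write each shift on the board as a line of its own. First, set against B3LYP-D3(BJ)/def2-SVP, B3LYP/6-31G(d)//B3LYP-D3(BJ)/def2-SVP raises the barrier, counted from the separated molecules, by 8.7 kcal/mol, both in electronic energy in the gas phase. Next, set against B3LYP-D3(BJ)/def2-SVP, ωB97X-D/def2-SVP//B3LYP-D3(BJ)/def2-SVP raises the barrier, counted from the separated molecules, by 1.7 kcal/mol, both in electronic energy in the gas phase. Then, set against B3LYP-D3(BJ)/def2-SVP, ωB97X-D/6-311+G(d,p)//B3LYP-D3(BJ)/def2-SVP raises the barrier, counted from the separated molecules, by 2.3 kcal/mol, both in electronic energy in the gas phase.

Where does the step lead, once the ring has closed? We have a reaction energy in electronic energy between the minima at the two ends of the path at B3LYP-D3(BJ)/def2-SVP in the gas phase that comes to -15.3 kcal/mol. We also have a reaction energy in electronic energy between the minima at the two ends of the path at ωB97M-V/def2-TZVP//B3LYP-D3(BJ)/def2-SVP in the gas phase that comes to -20.4 kcal/mol.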